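`C/[N:2]=[CH:4]/[CH:9]=[CH:3]\[O:1][C:7](=O)c1cccc(Cl)c1`

The bonds to be made and broken lie among N2, C7 and O1 in this reaction: `C/[N:2]=[CH:4]/[CH:9]=[CH:3]\[O:1][C:7](=O)c1cccc(Cl)c1>>C[N:2](/[CH:4]=[CH:9]\[CH:3]=[O:1])[C:7](=O)c1cccc(Cl)c1`. As drawn, from left to right, this step is a 1,5-shift of an acyl group from oxygen to nitrogen. The molecule on the left is an open chain of five atoms, running from N2 through C4, C9 and C3 to O1, with a reacting function at each end. At the nitrogen end stands an imine: N2 carries a methyl group and is double-bonded to C4. At the other end stands an enol ester. C9-C3 is its double bond, and O1 is its single-bonded oxygen, joined to C3 and to the acyl carbon C7. C7 bears a carbonyl oxygen and a benzene ring with a chlorine meta to C7. The molecule on the right is an isomer of the one on the left. N2-C7 is the new bond, and O1-C7 is gone. N2 is now an amide nitrogen, with the methyl group, C4 and the acyl carbon C7 on it. O1 is now the oxygen of an aldehyde at the end of the chain. Along the chain, N2-C4 drops to a single bond, C4-C9 rises to a double bond, C9-C3 drops to a single bond and C3-O1 rises to a double bond. The double bond C4-C9 joins the amide end of the chain to the aldehyde end. The level is B3LYP-D3(BJ)/def2-SVP in the gas phase, for geometries and harmonic frequencies too; a reaction energy here is the product side's energy less the reactant side's, taken between the reactant and the product, each at its lowest located minimum; in this class one molecule becomes another. A correction of +0.8 kcal/mol leads from this step's reaction energy of -6.3 kcal/mol in electronic energy to -5.5 kcal/mol with zero-point energy. Zero-point energy is what vibrations hold even at absolute zero; no molecule is gained or lost here, so the correction reflects stiffer or softer vibrations, not more or fewer of them. For the 14,077 computed steps of whatever class in which one molecule becomes another, the largest with 26 non-hydrogen atoms, the correction has a median of 0.0 kcal/mol, and four in five lie between -0.9 kcal/mol and +1.8 kcal/mol; where no class is known, nothing is added to the electronic reaction energy; keep a margin of 1.8 kcal/mol. The 156 steps counted for this class have their median correction at +0.8 kcal/mol, and four in five of the corrections lie between +0.3 kcal/mol and +1.3 kcal/mol; this step lies inside that range. The finer rule puts the reaction energy with zero-point energy of a further step of the class at its electronic reaction energy plus 0.8 kcal/mol, margin 0.5 kcal/mol, as far as that range reaches from the median; what the margin covers is the correction's spread, not the error of a reaction energy. Here the rule by the count of molecules leaves -6.3 kcal/mol as it stands, and the calculation gives -5.5 kcal/mol: a gap of 0.8 kcal/mol, inside that rule's margin of 1.8 kcal/mol. With the class's median, -6.3 kcal/mol plus 0.8 kcal/mol, the estimate for this step, -5.5 kcal/mol, meets the computed value to the tenth; here the class's rule comes nearer.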